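`N[C:8](=[NH2+])[NH:6][O-:2].[H][H]`

C8-Ha forms, O2-Hb forms, and Ha-Hb breaks: that is the whole list of bonds made and broken when `[H][H]` meets `NC(=[NH2+])N[O-]` and the pair ends as `NC(N)NO`. With labels the change is `N[C:8](=[NH2+])[NH:6][O-:2].[H][H]>>N[CH:8](N)[NH:6][OH:2]`.

What can be read off the drawings alone? O2 carries a formal negative charge and is bonded to N6. N6 is bonded to C8. C8 holds three nitrogen atoms, one of them drawn as a doubly bonded, positively charged amino end. In the product C8 has four single bonds, one of them to Ha, and O2 bears Hb. The two hydrogen atoms of one molecule end up on two different atoms, and these two atoms are separated by N6.

That leaves a sceptic with several things unknown. Does the path run through an intermediate or does it go over one summit? Where on the path does the summit lie? How far has each of the three bonds come there? How high is the climb?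

Two conventions have to be fixed, or the figures mean nothing. On the bonds, bond orders are Wiberg bond orders in the IAO basis. On the energies, unless something else is named, an energy here is an electronic energy at B3LYP-D3(BJ)/def2-SVP in the gas phase, and a barrier is counted from the complex of the two partners.

Begin at the reactant end and look at where Hb stands relative to O2, where Ha stands relative to C8, and what holds the two hydrogen atoms to each other. In the calculation, 2% into the stretch of the path in which the bonds change, the electronic energy at B3LYP-D3(BJ)/def2-SVP in the gas phase stands at 8.2 kcal/mol above the complex of the two partners; C8-Ha is 2.39 Å long (bond order 0.03), O2-Hb is 1.80 Å long (0.09), Ha-Hb is 0.78 Å long (0.90).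

Is there a resting place further on? According to the computed profile, the path runs in one stage.

The next thing to know is the place of the summit. Here the transition state lies at 55% of the stretch of the path in which the bonds change. What do the three bonds look like at that very place? The optimised saddle point answers: 55% into the stretch of the path in which the bonds change, the electronic energy at B3LYP-D3(BJ)/def2-SVP in the gas phase stands at 23.8 kcal/mol above the complex of the two partners; C8-Ha is 1.77 Å long (bond order 0.30), O2-Hb is 1.26 Å long (0.45), Ha-Hb is 1.02 Å long (0.47). As a judgement on its position, judged by how far the bond changes have come, the transition state is central.

Do the two bonds that share Hb keep pace with one another? On that, at the transition state, Ha-Hb and O2-Hb are about equally far along. For each bond the place of its own midpoint can also be given. Ha-Hb reaches half of its change at 55% of the stretch of the path in which the bonds change, and O2-Hb reaches half of its change at 55% of that stretch. For the bond to carbon, C8-Ha reaches half of its change at 66% of that stretch.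

Now cross the summit and look again at the same three distances, this time on the product side. There, 75% into the stretch of the path in which the bonds change, the electronic energy at B3LYP-D3(BJ)/def2-SVP in the gas phase stands at 15.1 kcal/mol above the complex of the two partners; C8-Ha is 1.55 Å long (bond order 0.58), O2-Hb is 1.04 Å long (0.71), Ha-Hb is 1.33 Å long (0.16).

What remains is the height itself, and whether it depends on the method. The path's own level gives a 23.8 kcal/mol barrier in electronic energy above the complex of the two partners at B3LYP-D3(BJ)/def2-SVP in the gas phase. A single-point energy on the same geometries yields a 25.5 kcal/mol barrier in electronic energy above the complex of the two partners at ωB97M-V/def2-TZVP//B3LYP-D3(BJ)/def2-SVP in the gas phase.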